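Start from what is drawn: `CC(C)(C)[N:4]=[N+:8]=[N-:5].FC[C:9]#[CH:7]>>CC(C)(C)[n:4]1[n:8][n:5][c:9](CF)[cH:7]1`. A tert-butyl group sits on N4. N8 is the central azide nitrogen, and N5 at the far end carries no group. On the alkyne, C9 bears the fluoromethyl group and C7 bears only its hydrogen. As drawn, from left to right, this step is a 1,3-dipolar cycloaddition of an azide to an alkyne. Two bonds form, N4-C7 and N5-C9, and a ring of five atoms closes.

What could be said before any calculation? The forecaster reasoned that the fluoromethyl group would pull electron density out of the alkyne and make it a somewhat better partner for the azide. It reasoned that this should trim the barrier. The forecaster reasoned that the cost of bending the linear azide would remain, so that the barrier should stay in the usual range of uncatalyzed additions. The forecaster also reasoned that trading the triple bond and the azide pi system for two sigma bonds would release energy, and that the triazole ring would add a further gain.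

A barrier means nothing until its terms are fixed. Energies are given in electronic energy at ωB97M-V/def2-TZVP//B3LYP-D3(BJ)/def2-SVP in the gas phase and a barrier is counted from the separated molecules, unless something else is named. How high is the climb on those terms? The calculation arrives at a 19.6 kcal/mol barrier in electronic energy above the separated molecules at ωB97M-V/def2-TZVP//B3LYP-D3(BJ)/def2-SVP in the gas phase. The blind forecast of 25.0 kcal/mol for the barrier in electronic energy above the separated molecules at ωB97M-V/def2-TZVP//B3LYP-D3(BJ)/def2-SVP in the gas phase turned out 5.4 kcal/mol too high.

Is bare electronic energy the quantity to trust, though? Zero-point energy brings a 20.4 kcal/mol barrier in electronic energy with zero-point energy above the separated molecules at ωB97M-V/def2-TZVP//B3LYP-D3(BJ)/def2-SVP in the gas phase. Enthalpy brings a 20.1 kcal/mol barrier in enthalpy above the separated molecules at ωB97M-V/def2-TZVP//B3LYP-D3(BJ)/def2-SVP in the gas phase. The free energy comes next, with a 32.0 kcal/mol barrier in free energy (harmonic, 1 atm) above the separated molecules at ωB97M-V/def2-TZVP//B3LYP-D3(BJ)/def2-SVP in the gas phase. Treating the low modes separately yields a 33.0 kcal/mol barrier in free energy (low modes after Grimme, 1 atm) above the separated molecules at ωB97M-V/def2-TZVP//B3LYP-D3(BJ)/def2-SVP in the gas phase.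

One more choice hides in a free energy. The standard state of a free energy is the reference condition of each species: a fixed pressure for a gas, a fixed concentration for a dissolved substance. On the molar scale the harmonic treatment yields a 30.1 kcal/mol barrier in free energy (harmonic, 1 M) above the separated molecules at ωB97M-V/def2-TZVP//B3LYP-D3(BJ)/def2-SVP in the gas phase. The low-mode treatment on that scale yields a 31.2 kcal/mol barrier in free energy (low modes after Grimme, 1 M) above the separated molecules at ωB97M-V/def2-TZVP//B3LYP-D3(BJ)/def2-SVP in the gas phase.

Does the electronic method matter? Level after level on the same structures (the saddle point and the minima on both sides, from B3LYP-D3(BJ)/def2-SVP), the barrier in electronic energy above the separated molecules in the gas phase reads 14.2 kcal/mol at B3LYP-D3(BJ)/def2-SVP, 17.3 kcal/mol at M06-2X/6-31G(d), 17.1 kcal/mol at PBE0-D3(BJ)/def2-TZVP, 17.9 kcal/mol at ωB97X-D/def2-SVP and 19.6 kcal/mol at ωB97M-V/def2-TZVP. How far does each stand from the level that made the geometry? Set against B3LYP-D3(BJ)/def2-SVP, M06-2X/6-31G(d)//B3LYP-D3(BJ)/def2-SVP raises the barrier, counted from the separated molecules, by 3.1 kcal/mol; both barriers are in electronic energy in the gas phase. Then, set against B3LYP-D3(BJ)/def2-SVP, PBE0-D3(BJ)/def2-TZVP//B3LYP-D3(BJ)/def2-SVP raises the barrier, counted from the separated molecules, by 2.9 kcal/mol; both barriers are in electronic energy in the gas phase. Then again, set against B3LYP-D3(BJ)/def2-SVP, ωB97X-D/def2-SVP//B3LYP-D3(BJ)/def2-SVP raises the barrier, counted from the separated molecules, by 3.7 kcal/mol; both barriers are in electronic energy in the gas phase.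

Does a continuum medium move the barrier? For the first medium, the barrier, counted from the separated molecules, rises by 1.3 kcal/mol on the way from the gas phase into a conductor-like polarizable continuum model of acetonitrile, at B3LYP-D3(BJ)/def2-SVP, in electronic energy, and the barrier, counted from the separated molecules, moves by 0.1 kcal/mol on the way from the gas phase into the SMD (solvation model based on density) continuum model of acetonitrile, at B3LYP-D3(BJ)/def2-SVP, in electronic energy: the two values count as about the same. For the second medium, the barrier, counted from the separated molecules, moves by 0.8 kcal/mol on the way from the gas phase into a conductor-like polarizable continuum model of toluene, at B3LYP-D3(BJ)/def2-SVP, in electronic energy: the two values count as about the same, and the barrier, counted from the separated molecules, moves by 0.4 kcal/mol on the way from the gas phase into the SMD (solvation model based on density) continuum model of toluene, at B3LYP-D3(BJ)/def2-SVP, in electronic energy: the two values count as about the same.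

Where does the step lead? The path ends with a -72.3 kcal/mol reaction energy in electronic energy between the minima at the two ends of the path at ωB97M-V/def2-TZVP//B3LYP-D3(BJ)/def2-SVP in the gas phase. The geometry's own level has a -69.6 kcal/mol reaction energy in electronic energy between the minima at the two ends of the path at B3LYP-D3(BJ)/def2-SVP in the gas phase. The free molecules show a -76.3 kcal/mol reaction energy in electronic energy between the separate, relaxed molecules of the two sides at ωB97M-V/def2-TZVP//B3LYP-D3(BJ)/def2-SVP in the gas phase. The blind forecast of -62.0 kcal/mol for the reaction energy in electronic energy between the separate, relaxed molecules of the two sides at ωB97M-V/def2-TZVP//B3LYP-D3(BJ)/def2-SVP in the gas phase turned out 14.3 kcal/mol too high.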